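Start with what is drawn. The first partner is `C/[C:9](=[S+:3]\[O-:1])c1ccccc1Cl`. Its carbon C9 carries a methyl group and a benzene ring with a chlorine next to the point of attachment, and C9 is double-bonded to S3. S3 has a formal plus charge and is joined to O1, which has a formal minus charge. The three atoms C9, S3 and O1 make a chain, with S3 between a carbon and an oxygen. The second partner is `[CH:8]#[C:5]C(F)(F)F`, an alkyne. Its carbon C8 carries a hydrogen, and its carbon C5 carries the trifluoromethyl group.

C9 and O1 each have to find one carbon of the triple bond, and there are two ways to pair them up. On the path called substituted carbon at carbon, C9 bonds to C5 and O1 bonds to C8: `C/[C:9](c1ccccc1Cl)=[S+:3]\[O-:1].FC(F)(F)[C:5]#[CH:8]>>C[C@@:9]1(c2ccccc2Cl)[S:3][O:1][CH:8]=[C:5]1C(F)(F)F`. On the path called substituted carbon at oxygen, C9 bonds to C8 and O1 bonds to C5: `C/[C:9](c1ccccc1Cl)=[S+:3]\[O-:1].FC(F)(F)[C:5]#[CH:8]>>C[C@:9]1(c2ccccc2Cl)[S:3][O:1][C:5](C(F)(F)F)=[CH:8]1`. Either way two new bonds form and a ring of five atoms closes. C5-C8 drops from a triple to a double bond, and C9-S3 drops to a single bond. The two rings differ in where the trifluoromethyl group sits: on the ring carbon beside C9 in one, on the ring carbon beside O1 in the other.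

The forecaster reasoned that the trifluoromethyl group would make C8 the more electrophilic carbon of the triple bond. It reasoned that C9 should be the more nucleophilic atom of the chain, which is probably a mistake, as the nucleophilic end of such a chain is usually the oxygen. From that premise, the forecaster argued that these two carbons should pair up, which would bond C9 to C8 and O1 to C5. The forecaster thought that the trifluoromethyl group would sit badly against the methyl group and the ring on C9, and that a hydrogen would face C9 on the other path. The forecaster expected that the substituted carbon at oxygen path would have the lower barrier.

Energies are given in electronic energy at ωB97M-V/def2-TZVP//B3LYP-D3(BJ)/def2-SVP in the gas phase, unless something else is named, and a barrier is counted from the separated molecules. On the barriers themselves, the blind forecast that the substituted carbon at oxygen path would have the lower barrier does not hold: the barrier in electronic energy above the separated molecules at ωB97M-V/def2-TZVP//B3LYP-D3(BJ)/def2-SVP in the gas phase on the substituted carbon at oxygen path, 19.5 kcal/mol, and that on the substituted carbon at carbon path, 18.8 kcal/mol, are about the same.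

What do the two transition states look like? In each, the reacting atoms form a ring of five atoms: C9, S3, O1 and the two alkyne carbons. The bond orders are of Wiberg's kind, in the IAO basis and the charges are IAO charges, at B3LYP-D3(BJ)/def2-SVP. Take the path that sets C5 against C9 and C8 against O1. There the optimised structure has lengths of 2.39 Å for C9-C5 and 1.99 Å for O1-C8 at the transition state of the substituted carbon at carbon path. The path that sets C8 against C9 and C5 against O1 has lengths of 2.25 Å for C9-C8 and 2.09 Å for O1-C5 at the transition state of the substituted carbon at oxygen path. The transition state is early in both paths.

Next comes the gap between the two saddle points. The barrier in electronic energy above the separated molecules at ωB97M-V/def2-TZVP//B3LYP-D3(BJ)/def2-SVP in the gas phase of the substituted carbon at carbon path and that of the substituted carbon at oxygen path lie 0.7 kcal/mol apart, which counts as about the same. As a choice between the two rings, the substituted carbon at carbon path and the substituted carbon at oxygen path lie too close to name a winner.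

What differs between the saddle points, then? The two paths are about the same in the charge on C9 and the charge on O1, all at the transition state. The two alkyne carbons are the atoms to compare. Where C5 meets C9 and C8 meets O1, the calculation has -0.18 e on C5 at the transition state of the substituted carbon at carbon path and -0.06 e on C8. Where C8 meets C9 and C5 meets O1, the computed charges are -0.20 e on C8 at the transition state of the substituted carbon at oxygen path and -0.02 e on C5.

The products come next. Both rings hold the same atoms in a different arrangement, and the reaction energy in electronic energy between the separate, relaxed molecules of the two sides at ωB97M-V/def2-TZVP//B3LYP-D3(BJ)/def2-SVP in the gas phase on the substituted carbon at oxygen path, -55.8 kcal/mol, and that on the substituted carbon at carbon path, -56.1 kcal/mol, are about the same.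

The barriers can also be read straight from the calculations that gave the structures. The barrier in electronic energy above the separated molecules at B3LYP-D3(BJ)/def2-SVP in the gas phase on the substituted carbon at carbon path, 8.2 kcal/mol, is lower than that on the substituted carbon at oxygen path, 11.0 kcal/mol.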